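Start with me at the reactant end of the path, where every bond stands as drawn on the left of this reaction: `CC(=O)/[CH:5]=[CH:6]/[CH2:1][SiH3:3]>>CC(=O)[C@H:5]([CH:6]=[CH2:1])[SiH3:3]`. The step drawn here, read from left to right, is a 1,3-silyl shift of an allylsilane.

What can you read off the drawing? On the left, silicon Si3 carries three hydrogens and sits on C1, a methylene carbon. C1 is joined to C6, C6 is joined by a double bond to C5, and C5 is joined to the carbonyl carbon of an acetyl group. And on the right? Si3 now sits on C5, and C5 carries four different groups: the silyl group, the acetyl group, a hydrogen and a vinyl group made up of C6 and C1. Which bonds have to change? Si3-C5 forms and Si3-C1 breaks. C6-C5 drops to a single bond, and C1-C6 rises to a double bond. Silicon has gone from one end of the three-carbon unit C1, C6, C5 to the other.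

Three things stay open, and we take them as we walk the path: the height of the climb, the place of the transition state, and the sequence of the bond changes. First, two conventions. The level is B3LYP-D3(BJ)/def2-SVP in the gas phase and the energies are given in electronic energy, unless something else is named; a barrier is counted from the minimum at the reactant end of the path. By bond order is meant the Wiberg bond order in the IAO basis, by charge the IAO charge.

Now look at Si3 and its distances to C1 and C5. 24% into the stretch of the path in which the bonds change, the electronic energy at B3LYP-D3(BJ)/def2-SVP in the gas phase stands at 29.0 kcal/mol above the minimum at the reactant end of the path; Si3-C5 is 2.65 Å long (bond order 0.06), Si3-C1 is 2.09 Å long (0.65).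

How high is the climb? You get a barrier in electronic energy above the minimum at the reactant end of the path at B3LYP-D3(BJ)/def2-SVP in the gas phase that comes to 43.0 kcal/mol. Right beside it stands a barrier in electronic energy above the minimum at the reactant end of the path at ωB97M-V/def2-TZVP//B3LYP-D3(BJ)/def2-SVP in the gas phase that comes to 41.8 kcal/mol.

Where does the transition state lie? The transition state comes at 55% of the stretch of the path in which the bonds change, and judged by how far the bond changes have come, the transition state is central. The shape there is s-cis: the oxygen of the non-reacting carbonyl group on C5 stands on the same side of its bond to C5 as the double bond C6-C5.

Do the two bonds at Si3 change together or one after the other? Along the path Si3-C1 changes before Si3-C5. Put the two side by side: Si3-C1 is half changed at 38% of the stretch of the path in which the bonds change, and Si3-C5 is half changed at 69% of that stretch. The path has a single stage.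

Now the atom to watch is C5, with Si3 at its side. 99% into the stretch of the path in which the bonds change, the electronic energy at B3LYP-D3(BJ)/def2-SVP in the gas phase stands at 17.7 kcal/mol above the minimum at the reactant end of the path; Si3-C5 is 1.96 Å long (bond order 0.76), Si3-C1 is 2.83 Å long (0.04). At 99% of that stretch the path is not yet at its end: the energy there lies 13.5 kcal/mol above the minimum at the product end of the path. The step as a whole carries a 4.2 kcal/mol reaction energy in electronic energy between the minima at the two ends of the path at B3LYP-D3(BJ)/def2-SVP in the gas phase.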